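Start with what you can read off the groups on the reacting atoms: `[CH2:1]=[O+:7][O-:8].C[OH:4]>>C[O:4][CH2:1][O:7][OH:8]`. As drawn, from left to right, this step is an addition of the O-H bond of a single water or alcohol molecule across a carbonyl oxide, computed in the gas phase. What sits on C1? Two hydrogens, and O7 through a double bond: a methylene end. O7 bears a formal plus charge, and O8, at the end of the chain, a formal minus charge. Now the partner, `C[OH:4]`, which is methanol: O4 carries a methyl group and H4. What do you find on the right? One neutral molecule, `C[O:4][CH2:1][O:7][OH:8]`, a hydroperoxide with the chain methyl, O4, C1, O7, O8, H4. Which bonds are new? C1-O4 forms, joining the methanol oxygen to the methylene carbon, and O8-H4 forms at the end of the chain. And what is gone? O4-H4 breaks, and H4 passes from O4 to O8. C1-O7 drops to a single bond. The comparison is of electronic energies in the gas phase; each reaction energy is taken between the separate, relaxed molecules of the two sides; one set of geometries, optimised at B3LYP-D3(BJ)/def2-SVP, serves both levels. From B3LYP/def2-SVP to B3LYP-D3(BJ)/def2-SVP this step's reaction energy goes from -52.8 kcal/mol to -55.4 kcal/mol, a shift of -2.6 kcal/mol. Within the class, over 95 counted steps, shifts run from -6.9 kcal/mol to -2.8 kcal/mol in eight cases of ten, with a median of -4.5 kcal/mol; this step is among those counted and lies over that span. For a further step in this class, the class's rule gives that step's reaction energy at B3LYP-D3(BJ)/def2-SVP as the one at B3LYP/def2-SVP less 4.5 kcal/mol, give or take 2.4 kcal/mol (how far that span reaches from its median); such a margin covers the move from one level to the other and says nothing of the error left at the second. For this step the rule yields -52.8 kcal/mol less 4.5 kcal/mol, that is -57.3 kcal/mol, against -55.4 kcal/mol at B3LYP-D3(BJ)/def2-SVP, a gap of 1.9 kcal/mol, inside the margin; since the margin is the span's longer side, a step beyond the end nearer the median can still lie inside it.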